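`C[C:8](C)(C[C-:7]=[NH2+:5])[C:1](=O)O`

Three bonds have to be dealt with: C7-C8 forms, C7-C1 forms, and C8-C1 breaks. That is what the drawn structures demand, and a sceptic takes nothing beyond them on trust.

The reactant is `C[C:8](C)(C[C-:7]=[NH2+:5])[C:1](=O)O`. In it C8 is a quaternary carbon: it bears two methyl groups, the carboxylic acid carbon C1, and a methylene group that leads on to C7. C7 carries a formal negative charge and is drawn with a double bond to N5, which carries the formal positive charge and two hydrogens. The product is `C[C:8]1(C)C[C:7]1([C:1](=O)O)[NH2:5]`. There C7 is bonded to C8, to the methylene carbon, to C1 and to N5, so a ring of three carbons has closed, made of C8, the methylene carbon and C7. The acid group has left C8 and now stands on C7, next to an amino group. The reacting atoms C7, C8 and C1 themselves make up a ring of three atoms at the transition state.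

What has to be known? How many stages does the path have? Do the three bonds change as one, or does one of them go while the others wait? Where on the path does the transition state lie? How high is it?

Two conventions are needed to make any answer readable. On the bonds, by bond order is meant the Wiberg bond order in the IAO basis, by charge the IAO charge. On the energies, barriers are counted from the minimum at the reactant end of the path; unless something else is named they are given in electronic energy, in the gas phase, at B3LYP-D3(BJ)/def2-SVP.

As for the number of stages, the calculation gives a plain answer: the path has a single stage.

Now the start of the stretch. The things to look at are the two distances from C7, one to C8 and one to C1, and the bond that still holds the acid group on C8. The calculation finds that 1% into the stretch of the path in which the bonds change, the electronic energy at B3LYP-D3(BJ)/def2-SVP in the gas phase stands at 11.1 kcal/mol above the minimum at the reactant end of the path; C7-C8 is 2.33 Å long (bond order 0.05), C7-C1 is 2.33 Å long (0.10), C8-C1 is 1.56 Å long (0.90).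

Which of the three bonds is the one to watch next? For the acid group and its two attachments, the calculation finds that along the path C7-C1 changes before C8-C1. For the two new bonds at C7, along the path C7-C8 lags behind C7-C1.

Where, then, is the top? According to the calculation, the transition state lies at 30% of the stretch of the path in which the bonds change. What do the bonds look like close by? The calculation shows that 25% into the stretch of the path in which the bonds change, the electronic energy at B3LYP-D3(BJ)/def2-SVP in the gas phase stands at 21.1 kcal/mol above the minimum at the reactant end of the path; C7-C8 is 2.11 Å long (bond order 0.13), C7-C1 is 1.88 Å long (0.48), C8-C1 is 1.63 Å long (0.80).

How high is the top itself? The calculation gives a 21.5 kcal/mol barrier in electronic energy above the minimum at the reactant end of the path at B3LYP-D3(BJ)/def2-SVP in the gas phase. Does a second method on the same geometry tell of another height? It gives a 23.4 kcal/mol barrier in electronic energy above the minimum at the reactant end of the path at ωB97M-V/def2-TZVP//B3LYP-D3(BJ)/def2-SVP in the gas phase.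

One matter is left: the state of the three-membered ring and of the migrated acid group at the far end. The distance between C7 and C8 is the one to inspect, along with what remains between C8 and C1. By the calculation, 100% into the stretch of the path in which the bonds change, the electronic energy at B3LYP-D3(BJ)/def2-SVP in the gas phase stands at -7.5 kcal/mol above the minimum at the reactant end of the path; C7-C8 is 1.65 Å long (bond order 0.74), C7-C1 is 1.47 Å long (1.00), C8-C1 is 2.37 Å long (0.06).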